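Four carbon atoms react in the drawing, two of them bearing a ring substituent and two bearing hydrogen: `Clc1ccc(-[c:9]2nc[cH:4][n:1][n:2]2)cc1.c1csc([C:6]#[CH:8])c1>>Clc1ccc(-[c:9]2nc[cH:4][cH:8][c:6]2-c2cccs2)cc1.[N:1]#[N:2]`. The step drawn here, read from left to right, is a Diels-Alder reaction of a triazine or pyridazine with an alkyne in which dinitrogen leaves in the same kinetic step. From the saddle point the path followed at this level leads down to the aromatic ring and dinitrogen and passes the bicyclic adduct's geometry without stopping at a minimum. The left-hand molecule, `Clc1ccc(-[c:9]2nc[cH:4][n:1][n:2]2)cc1`, contains a triazine, a six-membered ring of three nitrogen and three carbon atoms, in which N1 and N2 are neighbours. C9 stands between N2 and the third ring nitrogen and bears a chlorophenyl group, with the chlorine para to the bond that joins the two rings. C4 stands between N1 and an unlabelled ring carbon and bears one hydrogen. C9 and C4 lie opposite each other in the ring, with N2 and N1 on one side and the third nitrogen and the unlabelled carbon on the other. The right-hand molecule, `[CH:8]#[C:6]c1cccs1`, is a terminal alkyne: C6 bears a thiophene ring through the ring carbon next to sulfur, and C8 bears one hydrogen. C9-C6 forms at one end of the alkyne and C4-C8 forms at the other. C9-N2 breaks and N1-C4 breaks, and N1 and N2 leave the ring as dinitrogen. N2-N1 rises to a triple bond. C6-C8 drops from a triple bond to a bond of the new ring. That ring, in `Clc1ccc(-[c:9]2nc[cH:4][cH:8][c:6]2-c2cccs2)cc1`, is a pyridine: C9 bears the chlorophenyl group beside the one remaining ring nitrogen, C6 bears the thiophene ring, and C4 and C8 bear one hydrogen each. Harmonic frequencies, geometries and energies all come from B3LYP-D3(BJ)/def2-SVP; ideal gases, 1 atm each, 298.15 K; both barriers are heights above the separated molecules; throughout this class two molecules meet at the saddle point. From electronic to Gibbs free energy a barrier adds three changes: zero-point energy, thermal enthalpy, and entropy times minus the temperature. This step's correction, +14.7 kcal/mol, is the barrier in free energy, 27.3 kcal/mol, less the electronic barrier, 12.6 kcal/mol. Two molecules become one unit at the saddle point, so free motion turns into vibration: the entropy term alone comes to +14.6 kcal/mol. Four in five of 296 counted steps of the class show a correction from +12.9 kcal/mol to +15.4 kcal/mol, median +14.1 kcal/mol; this step's correction lies inside that range. The electronic barrier of a further step, raised by 14.1 kcal/mol, estimates the barrier in free energy; the margin, 1.3 kcal/mol, was enough for at least four in five counted steps. Checked on this step itself: 26.7 kcal/mol from the rule, 27.3 kcal/mol from the calculation, a distance of 0.6 kcal/mol, inside the margin. B3LYP-D3(BJ)/def2-SVP puts this step's electronic barrier too low: on the same geometries ωB97M-V/def2-TZVP gives 22.4 kcal/mol.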